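`C[C:9](=[O:5])/[CH:4]=[CH:1]\[O:2][C:8](=O)c1cccc(Cl)c1>>C/[C:9]([O:5][C:8](=O)c1cccc(Cl)c1)=[CH:4]/[CH:1]=[O:2]`

`C[C:9](=[O:5])/[CH:4]=[CH:1]\[O:2][CH:8]=O>>C/[C:9]([O:5][CH:8]=O)=[CH:4]/[CH:1]=[O:2]`

Each of the two reactions drawn here, read from left to right, is a 1,5-shift of an acyl group between the two oxygens of an enol ester of a 1,3-dicarbonyl compound.

The single change between the two structures is the group on C8: the 3-chlorophenyl member carries a 3-chlorophenyl ring there, and the hydrogen member carries a hydrogen atom. In the 3-chlorophenyl member the chlorine stands meta to the ring carbon bonded to C8. The rest of the two molecules is identical. Each reactant is a methyl ketone: C9 bears the methyl group and the carbonyl oxygen O5. C9 is joined to C4, C4 is double-bonded to C1, and C1 carries O2, the ester oxygen that ties the chain to C8. C8 keeps its own carbonyl oxygen from start to finish. In both members O5-C8 forms and O2-C8 breaks. The group that differs therefore stands directly on the atom that takes on the new bond and gives up the old one. The chain is redrawn in the same step: O5-C9 drops to a single bond, C9-C4 rises to a double bond, C4-C1 drops to a single bond, and C1-O2 rises to a double bond. Each product is again an enol ester, now tied through O5. C9 bears the methyl group and O5 and is double-bonded to C4, and C1 ends as an aldehyde carbon with O2 as its carbonyl oxygen.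

The numbers compared are electronic energies at B3LYP-D3(BJ)/def2-SVP; either member's barrier starts from the reactant at its lowest located minimum; both media use one set of geometries, optimised in the gas phase; two barriers that lie 1.0 kcal/mol or less apart count as too close to call. The 3-chlorophenyl member comes to a barrier of 18.9 kcal/mol in the gas phase, the hydrogen member to one of 14.5 kcal/mol, a gap of 4.4 kcal/mol with the hydrogen member as the lower. In a conductor-like polarizable continuum model of toluene the calculation gives 18.7 kcal/mol for the 3-chlorophenyl member and 14.7 kcal/mol for the hydrogen member; between the two lies a gap of 4.0 kcal/mol, the hydrogen member being the lower. Going from the gas phase to the conductor-like model of toluene, the barrier of the 3-chlorophenyl member moves by -0.2 kcal/mol, that of the hydrogen member by +0.2 kcal/mol; with its sign, as the hydrogen member's barrier less the 3-chlorophenyl member's, the gap reads -4.4 kcal/mol and then -4.0 kcal/mol: a move of 0.4 kcal/mol. Across 311 counted pairs of 235 reactions in this class, barriers move by 0.3 kcal/mol in the median, gaps by 0.2 kcal/mol, each taken without its sign; in eight of ten pairs the gap moves by 0.5 kcal/mol at most; of the 175 pairs whose gap is called in the gas phase, the order in the conductor-like model of toluene is the same in 158, the reverse in none and too close to call in 17; the count takes in this pair too. Turning to a further pair of the class, take the gap in the gas phase as the estimate of the gap in the conductor-like model of toluene, usually to within 0.5 kcal/mol; the barriers themselves move somewhat further: 0.3 kcal/mol in the median against 0.2 kcal/mol, less than twice as far; the 0.5 kcal/mol comes from the spread of the gaps' moves and says nothing of the error of the continuum model. For this pair the gap's move is 0.4 kcal/mol: within the 0.5 kcal/mol that covers eight cases of ten; the hydrogen member has the lower barrier in the gas phase and in the conductor-like model of toluene alike: the order holds.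

How often such an estimate holds was counted on some computed cases of the class; for further cases it may hold less often.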